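In `CC(C)C(=O)[N:7]=[S@:4](C)[CH2:3][C:8](C)=[CH2:2]>>CC(C)C(=O)[N:7]([CH2:2][C:8](C)=[CH2:3])[S:4]C`, the bond C2-N7 has to form and the bond C3-S4 has to break. As drawn, from left to right, this step is a [2,3] rearrangement of an allyl sulfilimine to an N-allyl sulfenamide. The reactant is a neutral, open-chain molecule. Its sulfur S4 is bonded to a methyl group and to the methylene carbon C3, and it is drawn with a double bond to N7 and with a defined configuration. N7 carries an isobutyryl group through the carbonyl carbon. C3 is one end of a methallyl unit: it is attached to C8, which bears a methyl group, and C8 is joined by a double bond to the terminal methylene carbon C2. The product is also a neutral, open-chain molecule. Its nitrogen N7 is bonded to three atoms: the carbonyl carbon, S4 and C2. The sulfur-nitrogen bond is drawn single on this side, and S4, bearing two groups, has no configuration marked in the drawing. C2 is now the methylene carbon attached to nitrogen, and C2-C8 drops to a single bond. C8-C3 rises to a double bond, and C3, which has lost its bond to sulfur, is the terminal methylene carbon of the product. Throughout this class one molecule becomes another; for both reaction energies the reactant side's energy is taken off the product side's: a difference between the reactant and the product, each at its lowest located minimum; energies, geometries and harmonic frequencies alike come from B3LYP-D3(BJ)/def2-SVP, gas phase. This step has an electronic reaction energy of -29.1 kcal/mol; with zero-point energy it stands at -27.8 kcal/mol: a correction of +1.3 kcal/mol. Zero-point energy is what vibrations hold even at absolute zero, and the correction is its change from the reactant side to the product side; the number of molecules stays the same, so no free motion is traded for vibration: the correction comes from vibrations that have grown stiffer or softer. Leaving the class aside and counting all 17,607 computed steps in which one molecule becomes another, none larger than 26 non-hydrogen atoms, the median of the corrections is 0.0 kcal/mol and four in five fall between -0.9 kcal/mol and +1.9 kcal/mol; where no class is known, the rule by the count of molecules adds nothing to the electronic reaction energy; keep a margin of 1.9 kcal/mol. Counting this class alone, 70 steps give a median correction of +1.1 kcal/mol, four in five between +0.6 kcal/mol and +1.3 kcal/mol; this step's own correction lies at the upper end of that range. For a further step of the class: add 1.1 kcal/mol to its electronic reaction energy to obtain the one with zero-point energy; margin 0.5 kcal/mol, that range's farthest reach from its median, which covers at least four in five of the counted steps; both margins are on the correction between the two kinds of energy, neither on the level's own error. Worked on this step, the rule by the count of molecules keeps -29.1 kcal/mol; the calculation has -27.8 kcal/mol; the two lie 1.3 kcal/mol apart, inside the count's margin of 1.9 kcal/mol. Worked with the class's median, -29.1 kcal/mol plus 1.1 kcal/mol comes to -28.0 kcal/mol, which lies 0.2 kcal/mol from the computed -27.8 kcal/mol, inside the class's margin of 0.5 kcal/mol; here the class's rule comes nearer. A basis as small as def2-SVP describes oxidised sulfur poorly. With the geometries unchanged, a better level, ωB97M-V/def2-TZVP, gives this step an electronic reaction energy of -20.9 kcal/mol.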